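Which bonds are made and broken when `C[C:9]1=[CH:5][CH2:8][CH:2]=[C:7](c2ccc([N+](=O)[O-])cc2)[CH2:11]1>>C[c:9]1[cH:5][cH:8][cH:2][c:7](-c2ccc([N+](=O)[O-])cc2)[cH:11]1.[H][H]` runs from left to right, and how far does its barrier move between two kinds of calculation?

One bond has to be made, H8-H11, and two have to be broken, H8-C8 and C11-H11.

The step drawn here, read from left to right, is a loss of dihydrogen from a cyclohexa-1,4-diene to an arene.

The reactant, `C[C:9]1=[CH:5][CH2:8][CH:2]=[C:7](c2ccc([N+](=O)[O-])cc2)[CH2:11]1`, is a six-membered carbon ring, and its atoms run C9, C5, C8, C2, C7, C11 and back to C9. Two of its ring bonds are drawn double, C5-C9 and C7-C2. The two methylene carbons, C8 and C11, separate these double bonds and lie opposite each other across the ring. Each of these carbons bears two hydrogens, and one on each is a reacting hydrogen: H8 on C8 and H11 on C11. The ring neighbours of C8 are C5 and C2, and each of those bears one hydrogen. The ring neighbours of C11 are C9 and C7, the two substituted ring carbons: C9 carries a methyl group, and C7 carries a phenyl ring with a nitro group at the para position. The nitro group is drawn with a positive nitrogen and a negative oxygen, and the molecule as a whole is neutral. H8 and H11 leave as dihydrogen, `[H][H]`. What is new in the other product, `C[c:9]1[cH:5][cH:8][cH:2][c:7](-c2ccc([N+](=O)[O-])cc2)[cH:11]1`, is a benzene ring in place of the diene ring, with its six ring bonds drawn alike and with C8 and C11 each bearing a single hydrogen.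

The geometries come from B3LYP-D3(BJ)/def2-SVP; the barriers, electronic energies in the gas phase, count from the reactant at its lowest located minimum.

From B3LYP-D3(BJ)/def2-SVP to B3LYP-D3(BJ)/def2-TZVP this step's barrier goes from 46.4 kcal/mol to 46.7 kcal/mol: by +0.3 kcal/mol.

Over 100 steps of the class, computed alike, that change has a median of +0.4 kcal/mol; its middle eight tenths run from +0.2 kcal/mol to +0.6 kcal/mol: this step lies inside that span.

For a next step of this class computed alike, add the class's median to its barrier at B3LYP-D3(BJ)/def2-SVP and allow 0.2 kcal/mol either way for the barrier at B3LYP-D3(BJ)/def2-TZVP: it held in eight of ten or more of these steps.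

Taken as it is, this step's barrier at B3LYP-D3(BJ)/def2-SVP misses the one at B3LYP-D3(BJ)/def2-TZVP by 0.3 kcal/mol; with the median added the sum reads 46.8 kcal/mol and misses by 0.1 kcal/mol: within the allowance.

This step belongs to the 100 steps counted.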